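Which bonds have to be made and broken in `C[C:7]#[N+:4][O-:2].CCS(=O)(=O)[C:9]#[N:8]>>CCS(=O)(=O)[c:9]1[o:2][n:4][c:7](C)[n:8]1`, and between which of the labelled atoms? As drawn, from left to right, this step is a 1,3-dipolar cycloaddition of a nitrile oxide to a nitrile. Two bonds form, C7-N8 and O2-C9, and as drawn none breaks outright. Now take the molecules one at a time, and you can see what each brings to those bonds.

What is `C[C:7]#[N+:4][O-:2]`? It is a unit of three atoms in a row, C7, N4 and O2, with a methyl group on C7. C7 and N4 are joined by a triple bond, N4 carries a formal plus charge and O2 a formal minus charge, and O2 has N4 as its one bonded partner.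

And what is `CCS(=O)(=O)[C:9]#[N:8]`? It is a cyano group, C9 triple-bonded to N8, with C9 attached to the sulfur of an ethylsulfonyl group. That sulfur carries two oxygens, each by a double bond, and an ethyl group. N8 is bonded to C9 alone.

Which end meets which? C7, the carbon end of the nitrile oxide, bonds to N8, and O2, its oxygen end, bonds to C9. C7-N4 drops to a double bond, and N8-C9 drops to a double bond. At the saddle point the reacting atoms C7, N8, C9, O2 and N4 form a ring of five atoms.

What is new in `CCS(=O)(=O)[c:9]1[n:8][c:7](C)[n:4][o:2]1`? It is a ring of five atoms, neutral as drawn, in which C7 bears the methyl group, C9 bears the ethylsulfonyl group, and N4, N8 and O2 carry only their ring bonds. Counted from the separated molecules: electronic energies, gas phase, geometries from B3LYP-D3(BJ)/def2-SVP throughout. This step's barrier is 4.1 kcal/mol at B3LYP-D3(BJ)/def2-SVP and 8.2 kcal/mol at ωB97M-V/def2-TZVP: it moves by +4.1 kcal/mol. The class's own record, 63 steps computed alike: a median move of +3.8 kcal/mol, eight of ten from +3.1 kcal/mol to +4.5 kcal/mol: this step lies inside that span. A next step of this class computed alike: its barrier at B3LYP-D3(BJ)/def2-SVP plus the class's median, give or take 0.7 kcal/mol, is what to expect at ωB97M-V/def2-TZVP: it held in eight of ten or more of these steps. For this step too the sum came within the allowance: 7.9 kcal/mol, 0.3 kcal/mol from its barrier at ωB97M-V/def2-TZVP; without the median added the miss is 4.1 kcal/mol; this step is one of the 63 steps counted.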